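Look at the two molecules as drawn: `C[c:1]1[cH:6][cH:5]c(=O)o[cH:3]1.O=[N+]([O-])c1ccc([C:4]#[CH:8])cc1>>C[C:1]1=[CH:6][C@H:5]2C(=O)O[C@@H:3]1[CH:8]=[C:4]2c1ccc([N+](=O)[O-])cc1`. What sits on the reacting atoms? The ring molecule has a six-membered ring made of one oxygen, one carbonyl carbon and four further carbons. C5 carries a hydrogen and stands next to the carbonyl carbon. C3 also carries a hydrogen, and it stands next to the ring oxygen. C1 carries the methyl group and is bonded to C3 and C6, and C6 carries a hydrogen and links C1 to C5. In the alkyne, C8 is the end that carries a hydrogen, and C4 carries the benzene ring, whose nitro group stands opposite the alkyne on that ring.

What can you do with these two? Write the ring with a double bond at C1-C3 and another at C5-C6, and you can read C3, C1, C6 and C5 as a diene with C3 and C5 as its ends. The alkyne offers C4 and C8 to those ends. Which end meets which? The product tells you: C5-C4 is a new bond, and so is C3-C8. The carbon beside the carbonyl is thus joined to the carbon bearing the benzene ring, and the carbon beside the ring oxygen is joined to the alkyne's hydrogen-bearing end. And the rest of the ring? C6-C1 rises to a double bond, so the methyl group now sits on a double bond. The ester group now bridges C5 and C3, and each of those two carbons has four single-bonded neighbours. No bond breaks as drawn.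

How high is this step?

Each number in a solvent rests on single points at the gas-phase geometries, in electronic energy at B3LYP-D3(BJ)/def2-SVP, and is set against the gas phase; the barrier is counted from the complex of the two partners; up to 0.5 kcal/mol counts as about the same. The calculation gives a barrier of 23.2 kcal/mol in the gas phase. In acetonitrile the conductor-like model lowers the barrier by 1.2 kcal/mol and SMD lowers it by 1.6 kcal/mol. In toluene the conductor-like model lowers the barrier by 0.6 kcal/mol and SMD lowers it by 1.0 kcal/mol. Acetonitrile leaves the barrier 0.6 kcal/mol below where toluene leaves it, both in the conductor-like model. The charges are IAO charges. The labelled atoms are the ring carbons C1, C3, C5 and C6 and the alkyne carbons C4 and C8: C5-C4 and C3-C8 form, C6-C1 rises to a double bond, C5-C6 and C1-C3 drop to single bonds, and the triple bond C4-C8 becomes a double bond. At the transition state the labelled atoms bear about as much charge, signs aside, as at the reactant end of the path. In every 100 steps computed alike whose labelled atoms bear about as much charge, signs aside, at the transition state, acetonitrile in the conductor-like model lowers the barrier in 46, raises it in 18 and leaves it about the same in 36: this step belongs to the 46 with the lower barrier; in SMD acetonitrile lowers this step's barrier.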